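In `C/[N:6]=[C:4](/C)[CH:7](C)[CH:5](O)[NH2:9]>>[H]/[N:9]=[CH:5]\O.C[NH:6]/[C:4](C)=[CH:7]\C`, a hydroxyl group and an amino group sit on C5, and a methyl group sits on the neighbouring C7. In this step a hydrogen-nitrogen bond forms, a carbon-carbon bond breaks, a hydrogen-nitrogen bond breaks, a carbon-carbon single bond becomes a double bond, a carbon-nitrogen single bond becomes a double bond and a carbon-nitrogen double bond becomes a single bond; the steps of its class, steps that start from one molecule, taken from a public data set and computed anew, all share this pattern of bonds between the same elements. Membership goes by the changing bonds and by which of them share an atom, not by what else the molecule bears; the largest member has 10 non-hydrogen atoms.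

The reactant is an imine: C4 carries a methyl group and is double-bonded to N6, which carries a methyl group of its own. C7 links C4 to C5 and holds one hydrogen, C5 holds one hydrogen as well, and N9 is the nitrogen of the amino group, with H9 as one of its two hydrogens. N9-H9 breaks and N6-H9 forms, so H9 passes from the amino nitrogen to the imine nitrogen. C5-C7 breaks, and that divides the reactant into two molecules. The reacting atoms H9, N9, C5, C7, C4 and N6 form a ring of six atoms at the saddle point. In the small product `[H]/[N:9]=[CH:5]\O`, C5-N9 rises to a double bond, leaving N9 with one hydrogen. In the other product `C/[CH:7]=[C:4](/C)[NH:6]C`, an enamine, C7-C4 rises to a double bond and C4-N6 drops to a single bond, leaving N6 with the former H9 and its methyl group.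

Geometries from B3LYP-D3(BJ)/def2-SVP; on them electronic energies in the gas phase, barriers from the minimum at the reactant end of the path. Between B3LYP/def2-SVP and B3LYP-D3(BJ)/def2-SVP this step's barrier moves by -1.1 kcal/mol: from 45.6 kcal/mol to 44.5 kcal/mol. The class's own record, 46 steps computed alike: a median move of -0.7 kcal/mol, eight of ten from -1.4 kcal/mol to -0.2 kcal/mol: this step lies inside that span. For a next step computed alike expect the barrier at B3LYP-D3(BJ)/def2-SVP within 0.7 kcal/mol of its barrier at B3LYP/def2-SVP plus the class's median: in the class itself that held for eight of ten or more of the steps. If nothing is added, this step's barrier at B3LYP/def2-SVP is 1.1 kcal/mol off the one at B3LYP-D3(BJ)/def2-SVP; adding the median gives 44.9 kcal/mol and leaves 0.4 kcal/mol: within the allowance. This step belongs to the 46 steps counted. With the geometries unchanged, a better level, ωB97M-V/def2-TZVP, gives this step a barrier of 52.8 kcal/mol.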